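Look first at which groups sit on the reacting atoms in `CCC[n:3]1[n:4][c:8](-c2ccccc2)[o:9][c:5]1=O>>CCC[N-:3][N+:4]#[C:8]c1ccccc1.O=[C:5]=[O:9]`. N3 carries a propyl chain, C8 carries a phenyl ring, and C5 carries a carbonyl oxygen outside the ring. What do N4 and O9 carry? Nothing at all: they are bare ring atoms. How big is the ring? The reactant holds a five-membered ring of two nitrogens, two carbons and one oxygen. Now walk round it with me: N3 is bonded to N4, N4 to C8, C8 to O9, O9 to C5, and C5 to N3. C5 stands between N3 and O9, and C8 stands between N4 and O9. O9 has a ring carbon on each side. As drawn, N4 and C8 share a double bond.

What must happen to reach the right-hand side? Go through the products atom by atom. In carbon dioxide you find C5, still holding its carbonyl oxygen, and O9, the ring oxygen of the reactant. The other product keeps the chain N3, N4, C8, with the propyl chain on N3 and the phenyl ring on C8. There N3 bears a formal negative charge, N4 bears a formal positive charge, and N4 and C8 share a triple bond. Which bonds have to go? C8-O9 breaks and N3-C5 breaks: these are the two ring bonds that tie the carbon dioxide unit to the rest. Two bonds break here, and none forms. In the same step, C5-O9 rises to a double bond and C8-N4 rises to a triple bond. And the two substituents? The bonds that hold them stay as drawn on both sides.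

So how high is the pass from this ring to those two products?

No structure was relaxed in a solvent: each number there rests on single points at the gas-phase geometries and is set against the gas phase; energies are electronic, at B3LYP-D3(BJ)/def2-SVP, the barrier counted from the minimum at the reactant end of the path; 0.5 kcal/mol or less counts as about the same.

The calculation arrives at a barrier of 54.0 kcal/mol in the gas phase.

Keep your eye on C8-O9 and N3-C5, the two ring bonds that break.

The conductor-like model lowers the barrier by 4.0 kcal/mol in acetonitrile and lowers it by 2.0 kcal/mol in toluene.

SMD lowers the barrier by 3.2 kcal/mol in acetonitrile and lowers it by 1.5 kcal/mol in toluene.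

For acetonitrile SMD leaves the barrier 0.8 kcal/mol above the conductor-like model's, the larger of the two gaps between the models.

The charges are IAO charges.

The labelled atoms are N3, N4, C5, C8 and O9, the ring atoms as drawn, and at them C8-O9 and N3-C5 break, C5-O9 rises to a double bond and C8-N4 rises to a triple bond.

Signs aside, the labelled atoms bear about as much charge at the transition state as at the reactant end of the path.

In every 100 steps computed alike whose labelled atoms bear about as much charge, signs aside, at the transition state, acetonitrile in the conductor-like model lowers the barrier in 46, raises it in 18 and leaves it about the same in 36: this step belongs to the 46 with the lower barrier; in SMD acetonitrile lowers this step's barrier.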